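Good morning, everyone. Let us begin at the reactant end of the path, before any bond has started to change. The reaction as drawn is `Clc1ccccc1/[CH:6]=[CH:7]/[CH2:5][B:8]1OCCO1>>Clc1ccccc1[C@H:6]([CH:7]=[CH2:5])[B:8]1OCCO1`. As drawn, from left to right, this step is a 1,3-borotropic shift of an allylboron compound.

Look at the left-hand side with me. What do you see there? A chain of three carbons, C6, C7 and C5, with a double bond between C6 and C7, drawn trans. What sits on C6? One hydrogen and a benzene ring, and that ring carries a chlorine on the carbon next to the one bonded to C6. C7 bears one hydrogen beside its two neighbours in the chain. C5 is a methylene carbon with two hydrogens, and its remaining bond goes to the boron atom B8. And what else is on boron? Two oxygens. The boronic ester is a five-membered ring of boron, two oxygens and two methylene carbons, and that ring appears unchanged on both sides of the arrow.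

Now the right-hand side. Where has boron gone? To the other end of the chain: B8 is bonded to C6, and C5 has no bond to boron. C6 therefore carries four different groups: a hydrogen, the chlorine-bearing benzene ring, B8 and C7. It is a stereocentre, drawn with one defined configuration. C5 is now the methylene end of a vinyl group, with its two hydrogens, and C7 keeps its one hydrogen.

So which bonds must change? B8-C6 forms. B8-C5 breaks. That makes one bond formed and one broken, and boron has three bonds on each side of the arrow: two to oxygen and one to carbon. Two further bonds change order along the chain: C5-C7 rises to a double bond, and C7-C6 drops to a single bond. In the reactant the double bond is attached directly to the benzene ring. In the product C6 stands between that ring and the vinyl group. Does any hydrogen change its carbon? No. The chlorine, the benzene ring and the ester ring are drawn alike on both sides. The change is confined to four atoms, B8, C5, C7 and C6, and the four bonds among them.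

At B3LYP-D3(BJ)/def2-SVP in the gas phase: electronic energies, counted from the minimum at the reactant end of the path; a bond's progress is the share made of its change in Wiberg bond order between the path's two ends. The barrier comes to 41.5 kcal/mol, the reaction energy to +4.7 kcal/mol. At the saddle point B8-C6 measures 1.83 Å (bond order 0.50) and B8-C5 measures 1.92 Å (bond order 0.44). At the saddle point the two forming and breaking bonds have come 54% of their way on the mean; its class, 52 steps computed alike, has a median of 54%, with eight of ten from 51% to 58%: this step lies inside that span. Of these steps the half with a reaction energy of +5.4 kcal/mol or under has its saddle points at a median of 53%, the other half at 54%: within a point of each other: in this class the two halves do not part; this step is of the less uphill half. Its class beside two others computed alike, in the order of their median reaction energies; each gives that median and the median of how far the bonds have come at the saddle points: 78 steps of the kind a Diels-Alder reaction with an alkyne as the dienophile: -54.9 kcal/mol, 29%; 68 steps of the kind a [2+2] cycloaddition of two ketenes to a cyclobutane-1,3-dione: -27.8 kcal/mol, 39%; this step's own class, 52 steps: +5.4 kcal/mol, 54%. On a next step of this step's class allow for 4 points to either side of the class's median: eight of ten or more of its steps lie within that.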